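A: Begin with what the forecaster could see. It had the drawn reactant `O[CH:3]1[CH2:4][NH:1][O:6]1`, a four-membered ring of two carbons, a nitrogen and an oxygen, with a hydroxyl group on C3. It had the two fragments `O=CO` and `C=N`, and the list of bonds that change.

B: And what was hidden?

A: Every computed number: energies, lengths, bond orders, charges. It knew only which method and medium would be used.

B: Read the change off the drawing for me.

A: With labels the step is `O[CH:3]1[O:6][NH:1][CH2:4]1>>O[CH:3]=[O:6].[NH:1]=[CH2:4]`. C3-C4 breaks and N1-O6 breaks. C4-N1 rises to a double bond, and C3-O6 rises to a double bond. The ring falls into two pieces, each with one new double bond.

B: How did the forecaster get from that to a barrier?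

A: The forecaster reasoned that the small ring and a weak nitrogen-oxygen single bond should make the cleavage cheaper than in an all-carbon ring. It also thought that parting two single bonds in one act would still cost something. From those two considerations it guessed its barrier.

B: And the geometry?

A: The forecaster pictured the nitrogen-oxygen bond as the weak one, so it expected that bond to be stretched further at the saddle point. The carbon-carbon bond was expected to be stretched by a smaller amount. The forecaster argued that the hydroxyl lone pair would help at C3, and that the nitrogen lone pair would help to build the imine double bond.

B: Where on the path would the saddle point sit?

A: The forecaster expected a strong release of energy. It weighed that against the stretching it expected in both bonds, and it guessed a central transition state.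

B: Then to the optimised structures. What do the ring bonds look like at the start?

A: The reactant minimum has C3-C4 measuring 1.52 Å at the reactant end of the path and N1-O6 measuring 1.47 Å.

B: And the carbon-carbon bond at the top?

A: The saddle point, whose reacting atoms form a ring of four, shows C3-C4 measuring 1.76 Å at the transition state. On that distance, the forecast of 1.85 Å for C3-C4 came out 0.09 Å too long, which counts as a hit.

B: The heteroatom bond?

A: There the same structure has N1-O6 measuring 2.02 Å. The forecast of 2.05 Å for N1-O6 came out 0.03 Å too long, which counts as a hit.

B: Lengths are one gauge. What do the bond orders say?

A: A word on definitions: charges are IAO charges and bond orders are Wiberg bond orders in the IAO basis, at B3LYP-D3(BJ)/def2-SVP. By that gauge C3-C4 has covered 39% of the way to its product bond order at the transition state, and N1-O6 has covered 48% of the way to its product bond order.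

B: And the two bonds that are being strengthened?

A: The calculation finds a C4-N1 bond order of 1.25 and a C3-O6 bond order of 1.21.

B: Is there a stop on the way?

A: In the computed path, the path has a single stage. The saddle point carries a single imaginary frequency of 1119i cm-1 and a synchronicity of 0.90 at the transition state.

B: Give me one figure for the position.

A: For the pair, on average the two breaking bonds stand at 43% of their change in bond order at the transition state. As to the place of the saddle point, the blind forecast that the transition state would be central holds: the transition state is central.

B: Do the charges move?

A: On the oxygen there is a charge of -0.35 e on O6 at the reactant end of the path and a charge of -0.48 e on O6 at the transition state. On its carbon neighbour there is a charge of 0.28 e on C3 at the reactant end of the path and a charge of 0.38 e on C3 at the transition state.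

B: Now the energies. On what footing?

A: The convention comes once: energies are given in electronic energy at ωB97M-V/def2-TZVP//B3LYP-D3(BJ)/def2-SVP in the gas phase, unless something else is named, and a barrier is counted from the minimum at the reactant end of the path. Across the whole step the computed result is a -40.5 kcal/mol reaction energy in electronic energy between the minima at the two ends of the path at ωB97M-V/def2-TZVP//B3LYP-D3(BJ)/def2-SVP in the gas phase.

B: How high is the climb?

A: Reaching the saddle point takes a barrier of 46.8 kcal/mol in electronic energy above the minimum at the reactant end of the path at ωB97M-V/def2-TZVP//B3LYP-D3(BJ)/def2-SVP in the gas phase.

B: And set against that?

A: The blind forecast of 28.0 kcal/mol for the barrier in electronic energy above the minimum at the reactant end of the path at ωB97M-V/def2-TZVP//B3LYP-D3(BJ)/def2-SVP in the gas phase came out 18.8 kcal/mol too low.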